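What can be read off the drawing, with nothing assumed? The step as drawn is `c1c(cc(C)c([c:3]1)N(C(CSc1n(-c2c(C)cc(C)cc2C)nnn1)=O)C[CH:2]=[CH2:8])C(=O)N>>c1(C(N)=O)c[c:3]2[C@H:2](CN(c2c(c1)C)C(CSc1n(-c2c(C)cc(cc2C)C)nnn1)=O)[CH2:8]`. C3 is a bare ring carbon carrying the unpaired electron, and it stands next to the ring carbon that bears the amide nitrogen. That nitrogen also carries the allyl group, whose methylene links it to C2, and C2 is double-bonded to the terminal C8. The drawing shows a closure of a five-membered ring by an aryl radical onto an allyl group.

Which bonds have to change? One bond forms, C2-C3, and C8-C2 turns into a single bond. In the product, C8 carries the unpaired electron.

What should one expect from these structures? The forecaster reasoned that the in-plane orbital of an aryl radical makes it very reactive. The forecaster expected a low intrinsic barrier and an early transition state. The forecaster thought an intermolecular aryl radical addition nearly barrierless in electronic energy terms. The cost of the tether and the lost amide and allyl arrangement should raise the barrier slightly above that. The forecaster expected the forming bond to be long at that early transition state, and the constraint of the five-membered ring should shorten it slightly.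

How far apart are the two carbons at the transition state? The optimised structure has C2-C3 of length 2.29 Å at the saddle point, beside C2-C3 of length 1.52 Å at the product end. The blind forecast of 2.30 Å for C2-C3 in the transition state is 0.01 Å longer than the calculated value.

The alkene bond needs checking too: the computation returns a C8-C2 separation of 1.32 Å at the path's start, C8-C2 measuring 1.35 Å at the saddle and C8-C2 measuring 1.48 Å in the path's last minimum.

How high is the barrier? First the terms: values are gas-phase electronic energy, counted from the starting minimum. The origin of both energies and geometries is OrbMol v2, which is a neural network potential. The computation finds a barrier of 4.1 kcal/mol. The blind forecast of 6.0 kcal/mol for the barrier lies 1.9 kcal/mol over the calculated value. The barrier rests on a single starting conformer.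

And what is the energy balance of the whole step? The answer is a reaction energy of -33.7 kcal/mol between the two end minima. The potential approximates ωB97M-V in def2-TZVPD.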